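`[H]/N=[CH:1]/[C:5](=O)O.N[CH:7]=[O:2]`

Bonds to sort out in this one: C5-C7, C1-O2, C5-C1 and C7-O2, all of them in `[H]/N=[CH:1]/[C:5](=O)O.N[CH:7]=[O:2]>>[H]/N=[CH:1]/[O:2][CH:7](N)[C:5](=O)O`. The bonds that change in this step: a carbon-carbon bond forms, a carbon-oxygen bond forms, a carbon-carbon bond breaks and a carbon-oxygen double bond becomes a single bond; the members of its class, steps that start from two molecules, drawn from a public data set and recomputed here, share this pattern. For the class it counts which bonds change and which of them share an atom, nothing else in the molecules; no member has more than 10 non-hydrogen atoms.

One molecule is an imine. Its C1 carries one hydrogen, a double bond to a nitrogen that bears its own hydrogen, and a single bond to C5. That C5 is the carbon of a carboxylic acid group, with a doubly bonded oxygen and a hydroxyl group on it. The other molecule is formamide: C7 carries one hydrogen, an amino group and a double bond to O2. Neither molecule has a formal charge as drawn.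

Four atoms do the work, two from each molecule: C1 and C5 from the imine, C7 and O2 from formamide. At the saddle point they form a ring of four atoms. C5-C1 breaks and C5-C7 forms. C1-O2 forms, and C7-O2 drops to a single bond.

New in the product are C5-C7 and C1-O2. O2 now bridges C1 and C7. C1 bears O2 in the place of the carboxylic acid group, and C7 bears that group beside its amino group, its hydrogen and O2.

In this class two molecules meet at the saddle point; its barriers here are measured from the separated molecules, at B3LYP-D3(BJ)/def2-SVP, on that level's own geometries and harmonic frequencies, each gas ideal at 1 atm, 298.15 K. To reach a free energy of activation the electronic barrier is corrected for zero-point energy, for thermal enthalpy and, through minus the temperature times its change, for entropy. This step's barrier goes from 68.7 kcal/mol in electronic energy to 79.9 kcal/mol in free energy: by +11.2 kcal/mol. The entropy term alone comes to +11.8 kcal/mol: at the saddle point two molecules move as one unit, and free motion has turned into vibration. Among 72 steps of this class the correction runs from +11.1 kcal/mol to +15.2 kcal/mol in four cases of five, with +13.2 kcal/mol as its median; the step told here lies inside that range. On a further step of the class add 13.2 kcal/mol to the electronic barrier and keep a margin of 2.1 kcal/mol: that held in at least four of five counted steps. On this step the rule predicts 81.9 kcal/mol, the calculation finds 79.9 kcal/mol, 2.0 kcal/mol away, inside the margin.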